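`[Rh+2:7]<-1<-2<-3<-4(<-[c-]5([c]4([c]1([c]3(C)[c]25C)C)C)C)([O:4]C(C)=[O:3])<-[n:5]1c(nccc1-c1c(-c2ccc(cc2)Cl)n[nH][cH:6]1)[NH:1]C1CCCC1`

The pyrimidine nitrogen N5 sits next to Rh7 and anchors the substrate, as the drawing of the step sets out: `[Rh+2:7]<-1<-2<-3<-4(<-[c-]5([c]4([c]1([c]3(C)[c]25C)C)C)C)([O:4]C(C)=[O:3])<-[n:5]1c(nccc1-c1c(-c2ccc(cc2)Cl)n[nH][cH:6]1)[NH:1]C1CCCC1>>[Rh+2:7]<-1<-2<-3<-45(<-[n:5]6c(nccc6-c6[c:6]5[nH]nc6-c5ccc(Cl)cc5)[NH:1]C5CCCC5)(<-[c]5(C)[c]1([c]4([c]3(C)[c-]52C)C)C)<-[O:4]=C(C)[OH:3]`. The ligands on Rh7 at the start include pentamethylcyclopentadienyl and acetate. The acetate sits on the metal through O4, with O3 unattached. Arrows in the drawing mark ligand atoms that lend electrons to the metal, and arrows from neighbouring carbons stand for one side-on hold. The source of both geometries and energies is a neural network potential named OrbMol v2. The ring carbon on one side of N5 bears an amino group with H1 and a cyclopentyl ring; the carbon on the other side bears a pyrazole ring, in which C6 carries H6 beside the ring nitrogen that holds its own hydrogen, while a chlorophenyl group sits on the far side of that ring. The step is a carbon-hydrogen cleavage at rhodium in which a bound carboxylate takes the hydrogen. In the drawing Rh7-C6 and H6-O3 form while C6-H6 breaks, and the new contact completes a five-membered ring through Rh7, N5, two ring carbons and C6. At the start C6 is within reach of Rh7, a contact that is not drawn. The barrier is counted from the form with a free carboxylate arm, not from the chelate.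

A blind forecast came first, made from the drawing, the type of step and a note on the start, with no number in view. The forecaster took the metal for a cationic, electron-poor rhodium centre under an electron-rich ring, regarded the five-membered metallacycle as a favourable closure, and read the start as a pre-organised, side-on complex needing little reorganisation to reach the saddle point. With the acetate held through O4, O3 was free to swing over and take H6 in a six-membered arrangement, a concerted proton transfer placed early to central. The relatively acidic C6-H6 bond beside the pyrazole nitrogen counted in the step's favour, while the forecaster weighed against it the hydrogen bonding from H1, and possibly from the pyrazole nitrogen-hydrogen, that the acetate was thought to lose as its basicity was spent, along with strain from the cyclopentylamino group and the ring methyls, and settled on a moderate barrier. For the overall step it set a strong rhodium-aryl bond against the swap of an anionic acetate for a neutral, carbonyl-bound acetic acid, judged the two nearly balanced in the gas phase, and committed to a nearly thermoneutral, slightly uphill result. At the saddle point it pictured Rh7-C6 almost fully formed and C6-H6 substantially stretched.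

OrbMol v2 approximates ωB97M-V/def2-TZVPD; a small network trained at this level on similar steps corrected the electronic energies. The whole bears one positive charge overall, and no counterion was included. Zero-point energy is not part of the electronic energies, while a hydrogen moves in this step. Counting starts at the first minimum, in gas-phase electronic energy. The calculation places a saddle point 8.8 kcal/mol above the start. One initial conformer lies behind the barrier. For the barrier the forecast stood at 15.0 kcal/mol, 6.2 kcal/mol too high. The second minimum then faces 13.2 kcal/mol for the reverse step. Counted from the start, the final form is 4.4 kcal/mol lower. On the end minus the start the forecaster offered 1.5 kcal/mol, which is 5.9 kcal/mol too high.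

Rh7-C6 passes from 2.61 Å in the first minimum to 2.23 Å at the saddle point and to 2.02 Å in the second minimum. The guess for Rh7-C6 at the saddle, 2.20 Å, ended up 0.03 Å too short. C6-H6 passes from 1.08 Å in the first minimum to 1.34 Å at the saddle point. The guess for C6-H6 at the saddle, 1.35 Å, was 0.01 Å too long. At the saddle point H6-O3 is 1.30 Å, in the second minimum 0.98 Å, and the angle C6-H6-O3 is 169° at the transition state. Rh7-O4 comes to 2.11 Å at the saddle, against 2.07 Å in the first minimum and 2.19 Å in the second minimum. Among the angles, at the saddle point the angle O4-Rh7-C6 comes to 99°, and at the transition state the angle N5-Rh7-C6 is 76°, in the second minimum 77°. At the transition state H1···O4 measures 2.1 Å; it is 2.0 Å in the first minimum and 2.5 Å in the second minimum.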